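The reaction as drawn is `CC#CCO[C@H]1O[C@@H]2CO[C@@H](c3ccccc3)O[C@H]2[C@H]([OH:8])[C@H]1O.CN(C)c1cc[n+:5]([C:4](C)=O)cc1.C[C:3](=O)[O-:6]>>CC#CCO[C@H]1O[C@@H]2CO[C@@H](c3ccccc3)O[C@H]2[C@H]([O:8][C:4](C)=O)[C@H]1O.C[C:3](=O)[OH:6].CN(C)c1cc[n:5]cc1`. The substrate has a six-membered ring with one ring oxygen, fused to a second six-membered ring that bears a phenyl group. Its reacting hydroxyl group is O8-H8, and a second hydroxyl group stands on the neighbouring ring carbon. An alkynyl chain is attached through oxygen at the other end of the ring. In the cation, the acetyl carbon C4 is bonded to the ring nitrogen N5, which bears the formal positive charge, and a dimethylamino group stands opposite N5 on the ring. The acetate has its formal negative charge on O6, which is bonded to C3. On the right of the arrow, O8 is part of an ester, the former H8 sits on O6, and N5 is neutral. O8-C4 and H8-O6 form, while C4-N5 and O8-H8 break. As drawn, the step is an acyl transfer from an acyl pyridinium ion to an alcohol, with a carboxylate taking the proton.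

The forecaster saw the drawings, the bonds that change, the method and the questions, but no number. The forecaster pictured the reactants as a tight ion pair in the gas phase. It reasoned that this binding would stabilise them. The forecaster argued that the charges would be neutralised overall and that this would ease the barrier. Acetate should be a strong base in the gas phase and should pull the proton early. The forecaster reasoned that this would make O8 a good nucleophile. The fused ring and the neighbouring hydroxyl group should cost some energy in reaching C4. The dimethylamino group was thought to make the pyridinium less electrophilic. The forecaster expected C4-N5 to be stretched at the transition state, because the pyridine should leave well once oxyanion character appears. The proton would stand past the midpoint toward O6. The forecaster mistook acetate for the stronger base in the gas phase, though an alkoxide is normally more basic than a carboxylate, and reasoned that O8 would need its negative charge to bond to C4.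

Both energies and geometries rest on OrbMol v2, a neural network potential. The potential approximates ωB97M-V with def2-TZVPD. The electronic energies were corrected by a small network trained on similar steps at the potential's target DFT level. Counting starts at the reactant-side minimum, in gas-phase electronic energy; at the start of the path the molecules form one complex. The computation finds a 12.4 kcal/mol barrier. The blind guess of 13.0 kcal/mol for the barrier lies 0.6 kcal/mol over the calculated value. The energy balance of the step is an energy of reaction of -12.0 kcal/mol from the first minimum to the last, with the products together as one complex. Only one starting arrangement and conformer of the partners was followed.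

The Wiberg bond orders were taken from GFN2-xTB. The new carbon-oxygen bond has O8-C4 measuring 1.96 Å in the transition structure and O8-C4 with a bond order of 0.30. The ester linkage of the product has an O8-C4 separation of 1.37 Å at the end of the path. The bond to the pyridine nitrogen carries C4-N5 with a bond order of 0.81 at the saddle. Its length appears as C4-N5 at 1.47 Å at the path's start and C4-N5 at 1.54 Å at the saddle point. The forecast of 1.80 Å for C4-N5 is 0.26 Å longer than the calculated value. On the side of the alcohol oxygen, the optimised structures have an O8-H8 separation of 0.99 Å at the start of the path and O8-H8 at 1.22 Å at the saddle. The proton's two bonds carry O8-H8 with a bond order of 0.36 and H8-O6 with a bond order of 0.46. Within the acetate, the computed structure has C3-O6 with a bond order of 1.31. On the side of the acetate oxygen stand H8-O6 at 0.98 Å at the path's end and H8-O6 at 1.19 Å at the saddle point. The forecast of 1.15 Å for H8-O6 is 0.04 Å shorter than the calculated value. Zero-point energy is missing from the electronic energies, while a hydrogen moves in this step. The path ends with the pyridine off the carbon, and a shallow adduct in between cannot be ruled out at the reference level.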